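`C1O[C@H:7]([CH3:5])[C@@H:1]1[OH:3]`

Six reacting atoms, C5, H5, H3, O3, C1 and C7, form a ring at the saddle point of the step `C1O[C@H:7]([CH3:5])[C@@H:1]1[OH:3]>>C(O[CH:7]=[CH2:5])[CH:1]=[O:3].[H][H]`. The reactant `[CH3:5][C@H:7]1OC[C@H:1]1[OH:3]` is a four-membered ring of three carbons and one oxygen. C7 and C1 are neighbours in that ring; C7 carries a methyl group, whose carbon is C5, and C1 carries a hydroxyl group, whose oxygen is O3. The products are `[CH2:5]=[CH:7]OC[CH:1]=[O:3]` and `[H][H]`. Reading across the arrow, three bonds break: C7-C1, C5-H5 and O3-H3. The four-membered ring opens at C7-C1, and the new bond H5-H3 forms, which gives molecular hydrogen. C5-C7 rises to a double bond, and C1-O3 rises to a double bond. How high does the saddle point stand above the reactant end of the path, and how far does that number differ from one level to the next? What happens to the reaction energy across the same levels?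

The saddle point and the minima on both sides were optimised at B3LYP-D3(BJ)/def2-SVP, and every other level here is a single point on those geometries. The level is B3LYP-D3(BJ)/def2-SVP in the gas phase and the energies are given in electronic energy, unless something else is named; a barrier is counted from the minimum at the reactant end of the path. On these geometries the step has a barrier in electronic energy above the minimum at the reactant end of the path at B3LYP-D3(BJ)/def2-SVP in the gas phase that comes to 69.4 kcal/mol. Alongside that barrier stands a 22.1 kcal/mol reaction energy in electronic energy between the minima at the two ends of the path at B3LYP-D3(BJ)/def2-SVP in the gas phase.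

The first single point leaves out the dispersion term and uses B3LYP/def2-SVP. Here the step has a barrier in electronic energy above the minimum at the reactant end of the path at B3LYP/def2-SVP//B3LYP-D3(BJ)/def2-SVP in the gas phase that comes to 70.9 kcal/mol. Next to it stands a 21.6 kcal/mol reaction energy in electronic energy between the minima at the two ends of the path at B3LYP/def2-SVP//B3LYP-D3(BJ)/def2-SVP in the gas phase. At B3LYP-D3(BJ)/def2-SVP, in electronic energy, the D3(BJ) dispersion term lowers the barrier, counted from the minimum at the reactant end of the path, by 1.5 kcal/mol.

Two further single points remain. The former gives a barrier in electronic energy above the minimum at the reactant end of the path at M06-2X/def2-TZVP//B3LYP-D3(BJ)/def2-SVP in the gas phase that comes to 78.4 kcal/mol. With it comes a 25.2 kcal/mol reaction energy in electronic energy between the minima at the two ends of the path at M06-2X/def2-TZVP//B3LYP-D3(BJ)/def2-SVP in the gas phase. In electronic energy in the gas phase, the change from B3LYP-D3(BJ)/def2-SVP to M06-2X/def2-TZVP//B3LYP-D3(BJ)/def2-SVP raises the barrier, counted from the minimum at the reactant end of the path, by 9.0 kcal/mol. The latter gives a barrier in electronic energy above the minimum at the reactant end of the path at ωB97M-V/def2-TZVP//B3LYP-D3(BJ)/def2-SVP in the gas phase that comes to 79.1 kcal/mol. With it comes a 26.5 kcal/mol reaction energy in electronic energy between the minima at the two ends of the path at ωB97M-V/def2-TZVP//B3LYP-D3(BJ)/def2-SVP in the gas phase. In electronic energy in the gas phase, the change from B3LYP-D3(BJ)/def2-SVP to ωB97M-V/def2-TZVP//B3LYP-D3(BJ)/def2-SVP raises the barrier, counted from the minimum at the reactant end of the path, by 9.7 kcal/mol.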